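The bonds to watch in `C[C@:6]1(c2ccc(C#N)cc2)[CH:8]=[CH:7][O:3]1>>C/[C:6](c1ccc(C#N)cc1)=[CH:8]/[CH:7]=[O:3]` are four, and you can read them straight off the labels. O3-C6 breaks. O3-C7 rises to a double bond, C8-C6 rises to a double bond, and C7-C8 drops to a single bond. Nothing new is joined here: every pair on that list is already bonded in the reactant, and the only link that goes is the one between O3 and C6.

As drawn, from left to right, this step is a four-electron ring opening of a 2H-oxete.

Now, what sits on the reacting atoms? The reactant holds a four-membered ring. C6 bears a methyl group and a phenyl ring with a cyano group at its para position, besides O3 and C8. C7 and C8 each carry one hydrogen. On the product side, the methyl group and the phenyl ring stay on C6, and C7 is the carbon of an aldehyde group.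

So what do you ask? How far has O3-C6 stretched at the saddle point? Do the other three bonds keep pace with it? Does charge gather on O3 or C6 as they part? How high is the climb, and where does the step end?

Start with the bond that has to go. The optimised structures have O3-C6 measuring 1.48 Å at the reactant end of the path and O3-C6 measuring 2.06 Å at the transition state. For the other three bonds you need bond orders: bond orders are Wiberg bond orders in the IAO basis and charges are IAO charges, at B3LYP-D3(BJ)/def2-SVP. The breaking bond comes in with O3-C6 with a bond order of 0.41 at the transition state, and O3-C6 has made 58% of its change in bond order. What about the remaining bonds? You find O3-C7 with a bond order of 1.37 and C8-C6 with a bond order of 1.16, beside C7-C8 with a bond order of 1.53.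

Where on the path does this structure lie? The transition state is central. How many stages does the path have? Along the path the bonds change in one stage.

Now the charges, and compare each atom with itself. O3 has a charge of -0.38 e on O3 at the reactant end of the path and a charge of -0.45 e on O3 at the transition state. C6 shows a charge of 0.25 e on C6 at the reactant end of the path and a charge of 0.25 e on C6 at the transition state.

That leaves the energy. Energies are given in electronic energy at B3LYP-D3(BJ)/def2-TZVP//B3LYP-D3(BJ)/def2-SVP in the gas phase, unless something else is named, and a barrier is counted from the reactant at its lowest located minimum. How high is the barrier? The climb comes out as a 19.7 kcal/mol barrier in electronic energy above the reactant at its lowest located minimum at B3LYP-D3(BJ)/def2-TZVP//B3LYP-D3(BJ)/def2-SVP in the gas phase. And where does the step end? The calculation places its end at a reaction energy of -29.7 kcal/mol in electronic energy between the separate, relaxed molecules of the two sides at B3LYP-D3(BJ)/def2-TZVP//B3LYP-D3(BJ)/def2-SVP in the gas phase. With the geometries unchanged, a better level, ωB97M-V/def2-TZVP, gives this step a barrier of 26.8 kcal/mol and a reaction energy of -23.1 kcal/mol.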